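Which bonds are made and lost in `C/[N:2]=[C:8](\C(F)(F)F)[O:4][c:6]1ccc(-c2ccco2)cc1>>C[N:2]([C:8](C(F)(F)F)=[O:4])[c:6]1ccc(-c2ccco2)cc1`, between which atoms, and what sits at those atoms on each side?

The step drawn here, read from left to right, is a Chapman rearrangement.

C8 carries a trifluoromethyl group, and N2 carries a methyl group. C6 is a carbon of a benzene ring, and the ring carbon opposite C6 bears a furan ring. On the left, `C/[N:2]=[C:8](/[O:4][c:6]1ccc(-c2ccco2)cc1)C(F)(F)F` is an aryl imidate: C8 is double-bonded to N2 and single-bonded to O4, and O4 links C8 to C6. The drawn double bond has the methyl group and O4 on opposite sides. C6, O4, C8 and N2 make up one chain of bonds, with C6 and N2 at its two ends. On the right, `C[N:2]([C:8](=[O:4])C(F)(F)F)[c:6]1ccc(-c2ccco2)cc1` is a tertiary trifluoroacetamide: C8 is a carbonyl carbon with O4 as its oxygen, and N2 is the amide nitrogen, bonded to the benzene ring through C6. One molecule stands on each side, and both hold the same atoms. The new bond on the product side is C6-N2, which joins the two ends of the chain. C6-O4 breaks. O4-C8 rises to a double bond, and C8-N2 drops to a single bond.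

The two reaction energies told here are taken between the reactant and the product, each at its lowest located minimum, as the product side's energy less the reactant side's; geometries, harmonic frequencies and energies are all computed at B3LYP-D3(BJ)/def2-SVP in the gas phase; in this class one molecule becomes another. In electronic energy the reaction energy is -21.8 kcal/mol, with zero-point energy -21.3 kcal/mol: this step's correction comes to +0.5 kcal/mol. Zero-point energy is what vibrations hold even at absolute zero; as many molecules leave as entered, and what changes is how stiff the vibrations are. Whatever the class, over 14,077 computed steps in which one molecule becomes another, the largest with 26 non-hydrogen atoms, the median of the corrections is 0.0 kcal/mol and four in five fall between -0.9 kcal/mol and +1.8 kcal/mol; for a step whose class is not counted, that gives: the electronic reaction energy as it stands, margin 1.8 kcal/mol. Within the class, over 151 counted steps, the correction has its median at +0.6 kcal/mol; +0.3 kcal/mol to +0.8 kcal/mol holds four of five; this step lies inside that range. Knowing the class sharpens the estimate: add 0.6 kcal/mol to the electronic reaction energy of a further step to reach the one with zero-point energy, margin 0.3 kcal/mol, that range's farthest reach from its median; a margin here is on the correction alone, not on the reaction energy's own accuracy. On this step the coarser rule adds nothing: -21.8 kcal/mol against -21.3 kcal/mol computed, 0.5 kcal/mol apart, inside the coarser rule's margin of 1.8 kcal/mol. The class's rule, worked likewise: -21.8 kcal/mol plus 0.6 kcal/mol gives -21.2 kcal/mol, 0.1 kcal/mol from the computed -21.3 kcal/mol, inside the class's margin of 0.3 kcal/mol; the nearer estimate is the class's.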